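`C[N+:4](C)(C)[N-:9][C:6](=[O:8])[c:2]1cc(F)cc(F)c1`

The bonds at stake, C2-N9, C2-C6 and N9-N4, are read off this reaction: `C[N+:4](C)(C)[N-:9][C:6](=[O:8])[c:2]1cc(F)cc(F)c1>>C[N:4](C)C.Fc1cc(F)c[c:2]([N:9]=[C:6]=[O:8])c1`. As drawn, from left to right, this step is a Curtius-type rearrangement of an N-acyl aminimide, the carbon group passing from the acyl carbon to nitrogen as the tertiary amine leaves.

The reactant `C[N+:4](C)(C)[N-:9][C:6](=[O:8])[c:2]1cc(F)cc(F)c1` is one molecule, neutral overall, with two opposite formal charges on neighbouring nitrogen atoms. N4 carries three methyl groups and the positive charge. N9 carries the negative charge and has two bonds, one to N4 and one to C6. C6 is the acyl carbon: it is double-bonded to O8 and single-bonded to N9 and C2. C2 is a carbon of a six-membered benzene ring. Fluorine atoms stand on the two ring carbons meta to C2, and the two ring carbons next to C2 each bear a hydrogen.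

Three drawn bonds change in this one step. C2-C6 breaks, and the ring loses its link to the acyl carbon. C2-N9 forms, and the ring is now attached through nitrogen. N9-N4 breaks, and N4 departs with its three methyl groups as neutral trimethylamine, `CN(C)C`. The other product is the aryl isocyanate `[O:8]=[C:6]=[N:9][c:2]1cc(F)cc(F)c1`. C6-N9 rises to a double bond in it, N9 now bears the ring carbon C2, and C6 bears no carbon at all. Neither product carries a formal charge.

In the steps of this class one molecule passes through the saddle point; either barrier is a height above the reactant at its lowest located minimum; energies, harmonic frequencies and geometries are from B3LYP-D3(BJ)/def2-SVP, gas phase. A barrier with zero-point energy is the electronic barrier plus the change in the energy that vibrations retain at absolute zero. This step's barrier goes from 37.0 kcal/mol in electronic energy to 33.0 kcal/mol with zero-point energy: by -4.0 kcal/mol. Among 33 steps of this class the correction runs from -4.2 kcal/mol to -3.9 kcal/mol in four cases of five, with -4.0 kcal/mol as its median; the step told here lies inside that range. Expect a further step's barrier with zero-point energy to be its electronic barrier less 4.0 kcal/mol, with a margin of 0.2 kcal/mol, as in at least four of five counted steps of the class. Checked on this step itself: 33.0 kcal/mol from the rule, 33.0 kcal/mol from the calculation, a distance of 0.0 kcal/mol, inside the margin.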